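The forecaster could see only the drawn structures and the bonds that change. It could see no number from the calculation. The step as drawn is `C[B:4](C)[CH2:5][C:7](c1ccoc1)=[O:3]>>C[B:4](C)[O:3][C:7](c1ccoc1)=[CH2:5]`. As drawn, from left to right, this step is a 1,3-shift of boron from carbon to oxygen in an alpha-boryl ketone.

On the left, B4 carries two methyl groups and is bonded to C5, a methylene carbon. C5 is bonded to C7, the carbonyl carbon, and C7 also carries O3 and a furan ring. On the right, B4 is bonded to O3 and C5 is a terminal methylene on C7. The furan ring is drawn the same on both sides. B4-O3 forms and B4-C5 breaks. C5-C7 rises to a double bond and C7-O3 drops to a single bond.

The forecaster reasoned that a boron-oxygen bond would be far stronger than a boron-carbon bond. It expected the product to lie well below the reactant for that reason. The forecaster thought the empty orbital on boron would remain open to the oxygen lone pair. That lone pair should begin to feed into boron before the boron-carbon bond had stretched much. The forecaster argued that this would make the shift one smooth migration, and that dissociation and recombination would stay out of it. The furan ring was thought to stabilise both ends about equally, so it should leave the barrier nearly unchanged. The forecaster assumed the two methyl groups would make boron somewhat less eager for electrons, and that this would push the barrier up a little. The forecaster judged the height of the barrier by weighing these points. The forecaster concluded that the strong drive and the quick oxygen contact would bring an early transition state. In that structure B4-C5 would be stretched moderately from a normal single bond. B4-O3 would still be clearly longer than a finished bond.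

Now for the energies. The level is PBE0-D3(BJ)/def2-TZVP//B3LYP-D3(BJ)/def2-SVP in the gas phase and the energies are given in electronic energy, unless something else is named; a barrier is counted from the minimum at the reactant end of the path. Taking the step from one end to the other, the calculation arrives at a reaction energy in electronic energy between the minima at the two ends of the path at PBE0-D3(BJ)/def2-TZVP//B3LYP-D3(BJ)/def2-SVP in the gas phase that comes to -17.3 kcal/mol. The height of the climb comes next, across several methods. With the saddle point and the minima on both sides kept as optimised at B3LYP-D3(BJ)/def2-SVP, the barrier in electronic energy above the minimum at the reactant end of the path in the gas phase comes to 7.8 kcal/mol at B3LYP-D3(BJ)/def2-SVP, 7.5 kcal/mol at M06-2X/6-311+G(d,p), 10.3 kcal/mol at ωB97X-D/6-311+G(d,p), 8.4 kcal/mol at ωB97X-D/def2-SVP and 5.6 kcal/mol at PBE0-D3(BJ)/def2-TZVP. The blind forecast of 14.0 kcal/mol for the barrier in electronic energy above the minimum at the reactant end of the path at PBE0-D3(BJ)/def2-TZVP//B3LYP-D3(BJ)/def2-SVP in the gas phase came out 8.4 kcal/mol too high.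

Turn to the bond that breaks. Boron starts out on carbon, with B4-C5 measuring 1.60 Å at the reactant end of the path. The saddle structure shows B4-C5 measuring 1.90 Å at the transition state. The forecast of 1.95 Å for B4-C5 came out 0.05 Å too long, which counts as a hit.

On the oxygen side, the finished bond in the product shows B4-O3 measuring 1.37 Å at the product end of the path. The optimised saddle structure has B4-O3 measuring 1.56 Å at the transition state. The forecast of 1.75 Å for B4-O3 came out 0.19 Å too long.

The last question is how far the bonds have come at the saddle point. The charges are IAO charges and the bond orders are of Wiberg's kind, in the IAO basis, at B3LYP-D3(BJ)/def2-SVP. The two bonds to boron stand at a B4-O3 bond order of 0.72 at the transition state and a B4-C5 bond order of 0.54. The other two bonds of the step show a C5-C7 bond order of 1.30 and a C7-O3 bond order of 1.29. On the boron atom, the calculation goes from B4 with a charge of 0.37 e at the reactant end of the path to B4 with a charge of 0.33 e at the transition state. The oxygen goes from O3 with a charge of -0.42 e at the reactant end of the path to O3 with a charge of -0.38 e at the transition state. B4-O3 stands at 59% of its change in bond order, and B4-C5 stands at 43% of its change in bond order. On average the two forming and breaking bonds stand at 51% of their change in bond order, with a synchronicity of 0.85 at the transition state. The blind forecast that the transition state would be early does not hold: this is a central transition state.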